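The forecaster saw the drawn reaction, the bonds that change, the level and the medium. It saw no number of the calculation. The reaction is `[H]/N=[CH:5]\[N:9]=[C:2](\C)[C:4]#C>>C[C:2]#[N:9].[H]/N=[CH:5]\[C:4]#C`. In the reactant, N9 links the imine carbon C5 to C2, and C2 carries a methyl group and the alkynyl carbon C4. Two bonds break, C2-C4 and C5-N9, and one forms, C5-C4, so one molecule gives two. C2-N9 is drawn double in the reactant and triple in the nitrile product, where the methyl group stays on C2. The alkyne keeps its triple bond as drawn and ends up attached to C5, while C5 keeps its bond to the imine nitrogen.

From these structures, the forecaster pictured a four-center fragmentation. It reasoned that the alkynyl group should shift from C2 to C5 while the nitrile triple bond built up. It argued that an alkynyl group could migrate through its in-plane pi system, which would ease the shift compared with an alkyl group. It thought the methyl group on C2 should support the developing nitrile, and that the terminal alkyne should spread the negative charge arriving on C4. The imine nitrogen on C5 was thought to help C5 as N9 departed. Two bonds would have to break while only one formed, and the forecaster judged that charge separation in the ring would add to the cost. The forecaster concluded that the transition state should be central, with its bonds part made and part broken. It expected C5-N9 to be stretched past a normal single bond, and it expected the forming C5-C4 bond to be still long.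

In the calculation, the path has a single stage. At the transition state the reacting atoms form a ring of four atoms. How high is the climb to that point? Unless something else is named, an energy here is an electronic energy at B3LYP-D3(BJ)/def2-SVP in the gas phase, and a barrier is counted from the minimum at the reactant end of the path. The calculation gives a barrier of 91.2 kcal/mol in electronic energy above the minimum at the reactant end of the path at B3LYP-D3(BJ)/def2-SVP in the gas phase. The blind forecast of 42.0 kcal/mol for the barrier in electronic energy above the minimum at the reactant end of the path at B3LYP-D3(BJ)/def2-SVP in the gas phase came out 49.2 kcal/mol too low. The same path carries a reaction energy of 8.3 kcal/mol in electronic energy between the minima at the two ends of the path at B3LYP-D3(BJ)/def2-SVP in the gas phase.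

Now the bonds themselves, beginning with the one that breaks at N9. The optimised path has C5-N9 measuring 1.40 Å at the reactant end of the path and C5-N9 measuring 1.92 Å at the transition state. The forecast of 1.85 Å for C5-N9 came out 0.07 Å too short, which counts as a hit. On the forming side, the path ends with C5-C4 measuring 1.44 Å at the product end of the path, and the saddle point has C5-C4 measuring 1.77 Å at the transition state. The forecast of 2.05 Å for C5-C4 came out 0.28 Å too long. The remaining breaking bond stands at C2-C4 measuring 1.45 Å at the reactant end of the path and C2-C4 measuring 1.67 Å at the transition state. Between the two carbon-carbon contacts, C5-C4 at the transition state, 1.77 Å, is longer than C2-C4, 1.67 Å.

What do the electrons do in the ring? Bond orders are Wiberg bond orders in the IAO basis and charges are IAO charges. The two carbon-carbon contacts show C5-C4 with a bond order of 0.55 at the transition state and C2-C4 with a bond order of 0.66. The two bonds at N9 show C5-N9 with a bond order of 0.43 and C2-N9 with a bond order of 2.12. Of the two bonds that break, the bond order of C5-N9 at the transition state, 0.43, is smaller than that of C2-C4, 0.66. The nitrogen itself appears with N9 with a charge of -0.26 e at the reactant end of the path and N9 with a charge of -0.36 e at the transition state. Its neighbour in the nitrile appears with C2 with a charge of 0.18 e at the reactant end of the path and C2 with a charge of 0.17 e at the transition state.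

How far has each bond come at the saddle point? C5-C4 has made 50% of its change in bond order. Among the breaking bonds, C2-C4 has made 38% of its change in bond order, and C5-N9 has made 61% of its change in bond order. On average the three forming and breaking bonds stand at 50% of their change in bond order, with a synchronicity of 0.88 at the transition state. As for the place of the saddle point on the path, the blind forecast that the transition state would be central holds: the transition state is central.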